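Start with what is drawn. The diene `[CH2:7]=[CH:8]/[CH:2]=[CH:3]/SC` carries a methylthio group on its end carbon C3, while the other end, C7, is a plain methylene. The alkene partner `[CH2:9]=[CH:1]C(=O)OC` has a methyl ester group on C1 and a bare methylene at C9. In the product `COC(=O)[C@@H:1]1[CH2:9][CH2:7][CH:8]=[CH:2][C@@H:3]1SC` the sulfur-bearing carbon and the ester-bearing carbon are neighbours in a cyclohexene ring. To get there, C7-C9 forms and C3-C1 forms. C7-C8 and C2-C3 each drop to a single bond, as does C9-C1, and C8-C2 rises to a double bond. At the transition state the reacting atoms make a ring of six, in the endo arrangement, with the ester carbonyl group s-cis to the reacting double bond beside it.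

The forecaster reasoned that the sulfur lone pair pushes electron density into the diene. It reasoned that the ester pulls density out of the alkene. With the two groups working toward the same end, the barrier was expected to lie under that of an unsubstituted diene with the same acrylate. The forecaster argued that pi bonds are traded for sigma bonds with nothing fully broken, so the step should release a good deal of energy. It thought that this release would be trimmed a little by the lost conjugation between sulfur and the diene and by the two substituents ending up side by side.

Before any height is quoted, the convention: barriers are counted from the separated molecules; unless something else is named they are given in electronic energy, in the gas phase, at ωB97M-V/def2-TZVP//B3LYP-D3(BJ)/def2-SVP. For the saddle point the calculation finds a 14.8 kcal/mol barrier in electronic energy above the separated molecules at ωB97M-V/def2-TZVP//B3LYP-D3(BJ)/def2-SVP in the gas phase. On the height of the climb, the blind forecast of 14.5 kcal/mol for the barrier in electronic energy above the separated molecules at ωB97M-V/def2-TZVP//B3LYP-D3(BJ)/def2-SVP in the gas phase lies 0.3 kcal/mol under the calculated value and counts as a hit. The blind forecast of -37.0 kcal/mol for the reaction energy in electronic energy between the separate, relaxed molecules of the two sides at ωB97M-V/def2-TZVP//B3LYP-D3(BJ)/def2-SVP in the gas phase lies 8.9 kcal/mol over the calculated value.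

That bare figure is only one way of quoting the same saddle point. With vibrations included, going from electronic energy to electronic energy with zero-point energy at B3LYP-D3(BJ)/def2-SVP in the gas phase raises the barrier, counted from the separated molecules, by 2.2 kcal/mol. In the thermal step, going from electronic energy to enthalpy at B3LYP-D3(BJ)/def2-SVP in the gas phase raises the barrier, counted from the separated molecules, by 1.1 kcal/mol. Next in line stands a 31.4 kcal/mol barrier in free energy (harmonic, 1 atm) above the separated molecules at ωB97M-V/def2-TZVP//B3LYP-D3(BJ)/def2-SVP in the gas phase.

In the treatment of low modes after Grimme, the entropy of every vibration is placed between that of a harmonic oscillator and that of a free rotor, the softer vibrations lying closer to the rotor, while zero-point energy and enthalpy stay harmonic. Handled this way, the same saddle point has a 31.6 kcal/mol barrier in free energy (low modes after Grimme, 1 atm) above the separated molecules at ωB97M-V/def2-TZVP//B3LYP-D3(BJ)/def2-SVP in the gas phase.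

What remains is the standard state. In the harmonic treatment the result is a 29.5 kcal/mol barrier in free energy (harmonic, 1 M) above the separated molecules at ωB97M-V/def2-TZVP//B3LYP-D3(BJ)/def2-SVP in the gas phase, and in the other treatment it is a 29.7 kcal/mol barrier in free energy (low modes after Grimme, 1 M) above the separated molecules at ωB97M-V/def2-TZVP//B3LYP-D3(BJ)/def2-SVP in the gas phase.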